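The bonds to be made and broken are read off the labelled reaction `C[C@H:2]1[S:6][CH:1]=[C:8]1Oc1ccccc1>>C/[CH:2]=[C:8](\Oc1ccccc1)[CH:1]=[S:6]`. As drawn, from left to right, this step is a four-electron ring opening of a 2H-thiete. S6-C2 breaks, and no two atoms that stand apart in the reactant are joined by a new bond in the product. C1-C8, the double bond of the ring, drops to a single bond. C8-C2 rises to a double bond, and S6-C1 rises to a double bond. The reactant is a four-membered ring of one sulfur atom and three carbon atoms, and the ring holds one carbon-carbon double bond. The product is an open chain with no ring in its reacting part: a thioaldehyde whose carbon-sulfur double bond is joined through one carbon-carbon single bond to a carbon-carbon double bond. Sulfur is a ring member bonded to two carbons on the reactant side and a terminal atom on the product side. C2 carries a methyl group and a hydrogen, and it is a stereocentre with a defined configuration in the reactant. The phenoxy group stands on C8, bonded through its oxygen. C1 carries a hydrogen. The product's C8-C2 double bond is drawn with a defined geometry, with the methyl group and the phenoxy group on the same side. Everything here is at B3LYP-D3(BJ)/def2-SVP in the gas phase, the geometries and harmonic frequencies too; the class is one in which one molecule becomes another; each reaction energy is the difference between the reactant and the product, each at its lowest located minimum: what the product side has, less what the reactant side has; each species counts as an ideal gas at 1 atm, 298.15 K; what is called the entropy term is minus the temperature times the change of entropy: plus where entropy is lost, minus where it is gained. This step's reaction energy: -9.9 kcal/mol in electronic energy, -11.0 kcal/mol in free energy; the correction is -1.1 kcal/mol. By itself the entropy term is -0.9 kcal/mol: no molecule is gained or lost, so almost none of the free motion becomes vibration, or vibration free motion; the rest of the correction, -0.2 kcal/mol, is zero-point energy and thermal enthalpy. Across all classes, over 17,607 computed steps in which one molecule becomes another (none larger than 26 non-hydrogen atoms), the corrections centre on a median of +0.1 kcal/mol, with four in five between -1.6 kcal/mol and +3.1 kcal/mol; a step of an unknown class can go by the rule by the count of molecules: its electronic reaction energy alone, with a margin of 3.0 kcal/mol. Within the class, over 106 counted steps, the correction has its median at -1.0 kcal/mol; -1.6 kcal/mol to -0.2 kcal/mol holds four of five; this step's own correction lies inside that range. The class's rule gives a further step's reaction energy in free energy as its electronic reaction energy less 1.0 kcal/mol, and its margin is 0.8 kcal/mol, and at least four in five of the counted corrections lie that near the median; neither margin says how accurate a reaction energy is at this level: each measures the spread of the correction; a class whose margin is over half of its median (0.8 kcal/mol on 1.0 kcal/mol) settles the correction's sign in four cases of five and leaves its size between -1.6 kcal/mol and -0.2 kcal/mol: the sign carries over, the amount does not. On this step the rule by the count of molecules adds nothing: -9.9 kcal/mol against -11.0 kcal/mol computed, 1.1 kcal/mol apart, inside the count's margin of 3.0 kcal/mol. The class's rule yields -9.9 kcal/mol less 1.0 kcal/mol, that is -10.9 kcal/mol, and leaves 0.1 kcal/mol to the computed -11.0 kcal/mol: inside the class's margin of 0.8 kcal/mol; here the class's rule comes nearer.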